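`[CH:5]#[N+:7][CH2-:8].COc1ccc(C[C:2]#[CH:9])cc1>>COc1ccc(C[C:2]2=[CH:9][CH2:8][N:7]=[CH:5]2)cc1`

`[CH:5]#[N+:7][CH2-:8].COC(=O)CC[C:2]#[CH:9]>>COC(=O)CC[C:2]1=[CH:9][CH2:8][N:7]=[CH:5]1`

The two reactions drawn here belong to one class: read from left to right, each is a 1,3-dipolar cycloaddition of a nitrile ylide to an alkyne.

The single change between the two structures is one group on the alkyne: the 4-methoxyphenyl member carries a 4-methoxyphenyl group at the position where the (methoxycarbonyl)methyl member carries a (methoxycarbonyl)methyl group. In both members that group is bonded to a methylene carbon, and this methylene is bonded to C2. The changed group itself is bonded to no reacting atom: the methylene stands between it and C2. Each alkyne is terminal, with C2 as its inner carbon and C9 as its end carbon, which bears one hydrogen. The partner is the same nitrile ylide in both members, a chain of three heavy atoms: C5 bears one hydrogen and is bonded to the positively charged N7, and N7 is bonded to the methylene carbon C8, which bears the formal negative charge. Two bonds form, C5-C2 and C8-C9, and no bond is drawn as breaking. C2-C9, a triple bond in the alkyne, is a double bond in the product, and so is C5-N7, drawn as a triple bond in the nitrile ylide. Each product is a neutral ring of five atoms, four carbons and one nitrogen, holding one carbon-carbon double bond, one carbon-nitrogen double bond and one methylene carbon. The side chain of each alkyne remains on C2.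

Each structure is optimised at B3LYP-D3(BJ)/def2-SVP, and the harmonic frequencies are computed on it at the same level; both members' barriers are counted from the separated molecules; the barriers are given at B3LYP-D3(BJ)/def2-SVP, in the gas phase, all of them; a gap is called only where it is larger than 1.0 kcal/mol; for the free energies every molecule counts as an ideal gas at 1 atm and 298.15 K; at the saddle point the two molecules move as one: of two molecules' translation and rotation only one molecule's is left, and the free energy counts that loss where the electronic energy does not. In electronic energy one finds a barrier of 6.1 kcal/mol for the 4-methoxyphenyl member and of 6.3 kcal/mol for the (methoxycarbonyl)methyl member, a gap of 0.2 kcal/mol: too close to call. The 4-methoxyphenyl member's barrier stands at 18.8 kcal/mol and the (methoxycarbonyl)methyl member's at 19.9 kcal/mol in free energy: the 4-methoxyphenyl member has the lower barrier, by 1.1 kcal/mol. With the change of the kind of energy the 4-methoxyphenyl member's barrier moves by +12.7 kcal/mol and the (methoxycarbonyl)methyl member's by +13.6 kcal/mol; the gap between the two, counted as the (methoxycarbonyl)methyl member's barrier less the 4-methoxyphenyl member's, changes from +0.2 kcal/mol to +1.1 kcal/mol, by 0.9 kcal/mol. With 136 pairs of 153 reactions of this class counted, a barrier's move has a median size of 12.6 kcal/mol, a gap's move one of 0.5 kcal/mol, and eight of ten gaps move by no more than 1.1 kcal/mol; 99 of the pairs have a gap that is called in electronic energy: in free energy the order is kept in 86 of these, turned round in 1 and too close to call in 12; this pair is one of those counted. With a further pair of the class in view, what the gap is in electronic energy serves as the estimate in free energy, and eight of ten stay within 1.1 kcal/mol of that; a single barrier is another matter: its median move, 12.6 kcal/mol, is at least twice the gap's, 0.5 kcal/mol; what is counted is what the change of the kind of energy does to a pair's gap, not the error of the harmonic treatment. This pair's own move of the gap, 0.9 kcal/mol, lies within the 1.1 kcal/mol that covers eight cases of ten; too close to call in electronic energy, the pair's order is called in free energy: the 4-methoxyphenyl member has the lower barrier.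

How often such an estimate holds was counted on some computed cases of the class; for further cases it may hold less often.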